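`[CH:7]#[N+:1][NH-:5].CC(C)(C)[C:4]1=[CH:6]CCC1`

Two new bonds have to be made, C7-C6 and N5-C4, in the reaction `[CH:7]#[N+:1][NH-:5].CC(C)(C)[C:4]1=[CH:6]CCC1>>CC(C)(C)[C@@:4]12CCC[C@@H:6]1[CH:7]=[N:1][NH:5]2`. No atom leaves either partner. What has to give way is multiple bonding: C6-C4 drops to a single bond, and C7-N1, drawn triple on the left of the arrow, is drawn double on the right. N1-N5 is drawn as a single bond on both sides.

The open-chain partner `[CH:7]#[N+:1][NH-:5]` runs from C7, which carries one hydrogen, through N1 with its formal positive charge to N5, which carries one hydrogen and the formal negative charge. The other partner, `CC(C)(C)[C:4]1=[CH:6]CCC1`, is a five-membered ring with its double bond between C4 and C6. C4 bears the tert-butyl group, and C6 bears one hydrogen. Each new bond joins one end of the chain of C7, N1 and N5 to one carbon of that double bond. The product `CC(C)(C)[C@@:4]12CCC[C@@H:6]1[CH:7]=[N:1][NH:5]2` therefore holds a new ring of five atoms, C4, C6, C7, N1 and N5, and shares the bond C4-C6 with the old ring.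

The step drawn here, read from left to right, is a 1,3-dipolar cycloaddition of a nitrile imine to an alkene.

The path needs a common measure. Unless something else is named, barriers are counted from the complex of the two partners and given in electronic energy, in the gas phase, at B3LYP-D3(BJ)/def2-SVP. In the same way, by bond order is meant the Wiberg bond order in the IAO basis, by charge the IAO charge. The atoms to watch are C7 and C6 on one side, N5 and C4 on the other: 1% into the stretch of the path in which the bonds change, the electronic energy at B3LYP-D3(BJ)/def2-SVP in the gas phase stands at 6.8 kcal/mol above the complex of the two partners; C7-C6 is 2.60 Å long (bond order 0.07), N5-C4 is 2.83 Å long (0.04).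

Where does the transition state lie? The transition state lies at 25% of the stretch of the path in which the bonds change.

How high does it stand? The calculation finds a barrier that comes to 10.3 kcal/mol in electronic energy above the complex of the two partners at B3LYP-D3(BJ)/def2-SVP in the gas phase. Beside it stands a barrier that comes to 12.6 kcal/mol in electronic energy above the complex of the two partners at ωB97M-V/def2-TZVP//B3LYP-D3(BJ)/def2-SVP in the gas phase.

How far have the two new bonds come at the transition state? Early or late is judged here by the bond orders: on average the two forming bonds have come 22% of their way at the transition state (early under 40%, late over 60%), which makes it early; the place on the way, in per cent of the stretch, is a second measure.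

Do C7-C6 and N5-C4 change together or one after the other? Along the path C7-C6 changes before N5-C4. Taking each bond by itself, C7-C6 has made half of its change by 38% of the stretch of the path in which the bonds change, and N5-C4 has made half of its change by 55% of that stretch. Seen whole, along the path the bonds change in one stage.

Then back to the atoms C7, C6, N5 and C4: 99% into the stretch of the path in which the bonds change, the electronic energy at B3LYP-D3(BJ)/def2-SVP in the gas phase stands at 46.0 kcal/mol below the complex of the two partners; C7-C6 is 1.52 Å long (bond order 0.99), N5-C4 is 1.71 Å long (0.86). The path goes on beyond the point at 99% of that stretch: the energy there is still 11.4 kcal/mol above the minimum at the product end of the path. The whole step carries a reaction energy that comes to -57.4 kcal/mol in electronic energy between the minima at the two ends of the path at B3LYP-D3(BJ)/def2-SVP in the gas phase.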